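`CC(C)(C)C=[C:2]=[O:5].CO[CH:8]=[C:9]=O`

Notes to self on the ketene pair, forecast and calculation side by side.

The forecaster reasoned at once, mistakenly, that the methoxy group on C8 would push electron density onto that carbon and so make it a good nucleophile (an alkoxy group donates towards the far carbon of a double bond, and C8 is nucleophilic through the ketene's own polarisation). It reasoned that C2, the central carbon of the other ketene, should be the electrophilic site. So C8-C2 should form first, and C9-O5 should come later, once the negative charge developing on O5 could swing back onto C9. For the saddle point, the forecaster expected a C8-C2 bond that was well along but still unformed, and a much longer C9-O5 contact that was only starting to engage. On the barrier, the forecaster argued that methoxy donation should lower it, that the tert-butyl group should add some cost, and that the balance of the two would fix the height above the prereactive complex. The forecaster concluded that the saddle point should be central overall: one bond would be well along, the other would be just starting, and both ketene units would still be nearly linear.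

Now what the drawing itself says, and then the calculation.

The step drawn here, read from left to right, is a [2+2] cycloaddition of two ketenes to a 4-alkylidene beta-lactone (the diketene type).

Partner A is `CC(C)(C)C=[C:2]=[O:5]`, which bears C2 and O5, and partner B is `CO[CH:8]=[C:9]=O`, which bears C8 and C9.

The drawn product holds a four-membered ring. C8-C2 and C9-O5 are the new bonds, while C8-C9 and C2-O5 each drop to a single bond. The methoxy group stays on C8, the ring carbonyl is on C9, and the tert-butyl group sits on the alkene carbon outside the ring, attached to C2.

Start with the geometry of the saddle point. The optimised structure has C8-C2 at 1.97 Å at the transition state. The forecast of 2.05 Å for C8-C2 came out 0.08 Å too long, which counts as a hit.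

Next, the contact to the oxygen: the same structure shows C9-O5 at 2.35 Å. The forecast of 2.45 Å for C9-O5 came out 0.10 Å too long, which counts as a hit.

Once the ring is closed, the two new bonds stand at C8-C2 at 1.53 Å at the product end of the path and C9-O5 at 1.39 Å.

Lengths alone leave open how much bonding is there, so bond orders come next. Charges are IAO charges and bond orders are Wiberg bond orders in the IAO basis, at B3LYP-D3(BJ)/def2-SVP. The two new contacts carry a bond order of 0.39 for C8-C2 at the transition state and a bond order of 0.14 for C9-O5. In the two bonds drawn double in the ketenes, the calculation has a bond order of 1.29 for C8-C9 and a bond order of 1.60 for C2-O5. C8-C2 stands at 40% of its change in bond order, and C9-O5 stands at 14% of its change in bond order. The two forming bonds have made 27% of their change in bond order on average. The blind forecast that the transition state would be central does not hold: the saddle point is early.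

As for the sequence, along the path C9-O5 lags behind C8-C2. The path has a single stage.

What about the electrons between the two molecules? Partner B has given up 0.31 e of charge at the transition state, and partner A has taken up 0.31 e of charge at the transition state. Atom by atom, starting from -0.15 e on C8 at the reactant end of the path, the path reaches -0.06 e on C8 at the transition state. The oxygen goes from -0.29 e on O5 at the reactant end of the path to -0.45 e on O5 at the transition state.

Now the energies. The level is ωB97M-V/def2-TZVP//B3LYP-D3(BJ)/def2-SVP in the gas phase and the energies are given in electronic energy, unless something else is named; a barrier is counted from the complex of the two partners. For the frontier orbitals, the two pairings set a gap of 4.5 eV from the HOMO of partner A to the LUMO of partner B at B3LYP-D3(BJ)/def2-SVP beside a gap of 4.7 eV from the HOMO of partner B to the LUMO of partner A at B3LYP-D3(BJ)/def2-SVP.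

Next, the price of bending each molecule into its saddle-point shape. The electronic distortion energy of partner A at B3LYP-D3(BJ)/def2-SVP in the gas phase, 13.7 kcal/mol, is larger than that of partner B, 11.0 kcal/mol. Against that stands an electronic interaction energy of -12.3 kcal/mol between the two distorted partners at the transition state at B3LYP-D3(BJ)/def2-SVP in the gas phase. From the separated molecules, the calculation has a barrier in electronic energy above the separated molecules at B3LYP-D3(BJ)/def2-SVP in the gas phase that comes to 12.3 kcal/mol.

For the step as a whole, the figure is a reaction energy of -35.0 kcal/mol in electronic energy between the minima at the two ends of the path at ωB97M-V/def2-TZVP//B3LYP-D3(BJ)/def2-SVP in the gas phase.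

Finally, the climb itself comes out as a barrier in electronic energy above the complex of the two partners at ωB97M-V/def2-TZVP//B3LYP-D3(BJ)/def2-SVP in the gas phase that comes to 18.0 kcal/mol. The blind forecast of 22.0 kcal/mol for the barrier in electronic energy above the complex of the two partners at ωB97M-V/def2-TZVP//B3LYP-D3(BJ)/def2-SVP in the gas phase came out 4.0 kcal/mol too high.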